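`C[C:2]#[N+:7][C-:1](C)[C:8](C)=[O:3]>>C[c:2]1[n:7][c:1](C)[c:8](C)[o:3]1`

`C[C:2]#[N+:7][C-:1](C1CCCC1)[C:8](C)=[O:3]>>C[c:2]1[n:7][c:1](C2CCCC2)[c:8](C)[o:3]1`

As drawn, from left to right, either reaction is a ring closure of a C-acyl nitrile ylide to an oxazole.

The single change between the two structures stands on C1: the methyl member carries a methyl group there, the cyclopentyl member a cyclopentyl group bound through one ring carbon. Everything else is common to both reactants. Each has an open chain with the atom sequence C2, N7, C1, C8, O3. C2 bears a methyl group and is drawn triply bonded to N7, which carries a formal positive charge. C1 carries the formal negative charge and is bonded to N7 and to C8. C8 and O3 form the carbonyl of an acetyl group. In both reactions one new bond forms, C2-O3, and no bond breaks; through this bond the chain closes on itself. C1-C8 rises to a double bond, C8-O3 drops to a single bond, and C2-N7 is drawn as a double bond in the product. C1, the seat of the changed group, is neither end of the new bond: its two neighbours in the chain, N7 and C8, are each bonded to one end. Each product is a neutral oxazole, a five-membered ring with one oxygen and one nitrogen. In it, C2 and C8 bear methyl groups and C1 bears the group of its member.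

Every barrier below is an electronic energy in the gas phase; both members' barriers are counted from the reactant at its lowest located minimum; at 1.0 kcal/mol or less a gap counts as too close to call; both levels use one set of geometries, optimised at B3LYP-D3(BJ)/def2-SVP. At B3LYP-D3(BJ)/def2-SVP the barrier is 2.1 kcal/mol for the methyl member and 4.5 kcal/mol for the cyclopentyl member; the methyl member's is the lower by 2.4 kcal/mol. The methyl member comes to a barrier of 2.4 kcal/mol at B3LYP-D3(BJ)/def2-TZVP, the cyclopentyl member to one of 4.4 kcal/mol, a gap of 2.0 kcal/mol with the methyl member as the lower. From B3LYP-D3(BJ)/def2-SVP to B3LYP-D3(BJ)/def2-TZVP the methyl member's barrier moves by +0.3 kcal/mol and the cyclopentyl member's by -0.1 kcal/mol: the gap (the cyclopentyl member's barrier less the methyl member's) goes from +2.4 kcal/mol to +2.0 kcal/mol and so moves by 0.4 kcal/mol. Over 39 counted pairs, made of 40 reactions of this class, the median size of a barrier's move is 0.3 kcal/mol, that of a gap's move 0.2 kcal/mol; 0.5 kcal/mol or less is the move of eight gaps in ten; among the 22 pairs with a called gap at B3LYP-D3(BJ)/def2-SVP the order is the same at B3LYP-D3(BJ)/def2-TZVP for 21, the other way round for none and too close to call for 1; the count takes in this pair too. For a further pair of this class, the estimate of the gap at B3LYP-D3(BJ)/def2-TZVP is the gap at B3LYP-D3(BJ)/def2-SVP, to within 0.5 kcal/mol in eight cases of ten; against a gap's 0.2 kcal/mol, a barrier's own median move is 0.3 kcal/mol: more, but not twice as much; these numbers are on the change of level alone, not on how true either level is. The gap of this pair moves by 0.4 kcal/mol, which lies within the 0.5 kcal/mol that covers eight cases of ten; the order of the two holds, with the methyl member the lower at B3LYP-D3(BJ)/def2-SVP as at B3LYP-D3(BJ)/def2-TZVP.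

How often such an estimate holds was counted on some computed cases of the class; for further cases it may hold less often.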